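`[RhH2+:6]<-1<-2(<-[CH2:1]=[CH:7]2CN(c2occ(C)n2)C(C(C)C)=[O:8])(<-[OH:4]C)<-[P:3](C)(C)c2c(cccc2)[P:5]1(C)C>>[RhH+:6]<-1([C@@H:7](CN(c2nc(co2)C)C(C(C)C)=[O:8])[CH3:1])(<-[OH:4]C)<-[P:3](c2c(cccc2)[P:5]1(C)C)(C)C`

Start at the methyl group on the oxazole ring and follow the ring to the carbon between its oxygen and nitrogen. That carbon is bonded to the amide nitrogen, which also carries an isobutyryl group ending in O8. A methylene joins the same nitrogen to C7, and C7 is the inner carbon of a terminal alkene whose outer carbon is C1. Both alkene carbons sit side-on against Rh6, the end of the walk. At the start Rh6 bears bis(dimethylphosphino)benzene and methanol, and the metal also carries H6 and a further hydride. The neural network potential OrbMol v2 produced structures and energies. H4 is the hydroxyl hydrogen of the methanol, which places it on the same metal as the amide chain.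

The drawing shows an insertion of an alkene into one rhodium-hydrogen bond of a cationic dihydride. C1-H6 forms, and Rh6-H6 and Rh6-C1 pass into an agostic contact. This is a single step of the cycle, from a complex treated as already formed. The whole is a singly charged cation, computed without a counterion. The atoms to follow are H6, C1, C7 and Rh6, while the oxazole ring and the benzene backbone ride along. In the end structure C1 has become a methyl group, and C7 is a stereocentre bonded to Rh6, to that methyl group and to the methylene.

How does the alkene face the hydride before anything moves? At the start the alkene is already lined up with the bond from Rh6 to H6. The angle C7-Rh6-H6 is about 105° at the start, about 85° in the transition state and 69° at the end. What becomes of the metal contacts as H6 crosses? At the start Rh6-H6 is 1.58 Å, at the transition state 1.61 Å, at the end 1.86 Å. Rh6-C1 passes from 2.24 Å at the start to 2.22 Å in the transition structure and to 2.32 Å at the end. Does H6 part from the metal once it is bonded to C1? The drawing omits it, but at the end H6 and C1 are still held by Rh6, an agostic contact. At the end C1-H6 comes to 1.18 Å, and the saddle-point length of C1-H6 is left out, as the method fixes it less well. What happens to the alkene carbons? At the transition state C7-C1 reads 1.42 Å; it is 1.38 Å at the start and 1.50 Å at the end, and at the saddle point Rh6-C7 is 2.17 Å, at the end 2.07 Å. How do the phosphorus atoms respond? At the start Rh6-P5 is 2.35 Å, at the saddle point 2.32 Å, at the end 2.22 Å, while at the start Rh6-P3 is 2.25 Å, at the saddle point 2.29 Å, at the end 2.35 Å. Does H4 stay in contact with the amide oxygen? H4···O8 is 1.7 Å at the start, 1.6 Å in the transition state and 1.6 Å at the end.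

What does the step cost? OrbMol v2 was fitted to ωB97M-V/def2-TZVPD, and a small network trained at that level on like steps corrected its electronic energies. Electronic energies include no zero-point energy, and a hydrogen moves in this step. Barriers start from the starting form, in gas-phase electronic energy. The step needs a climb of 5.3 kcal/mol to the saddle point. The barrier is that of one starting conformer. The second minimum sits 2.1 kcal/mol below the first, and the profile holds an activation barrier of 7.4 kcal/mol for the way back. Forms with the ligands rearranged were not computed.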